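How does `C[C:2]1(C)[C:4](=O)[O:3][C@H:9]1C(=O)C(F)(F)F>>C[C:2](C)=[C:4]=O.O=C(C(F)(F)F)[CH:9]=[O:3]` come apart, and how high is the climb along the way?

Let us begin with the drawing, atom by atom, and leave the energies for later. C2 carries two methyl groups and is bonded to C4 and to C9. C9 carries one hydrogen and a trifluoroacetyl group, and it is joined to the ring oxygen O3. C4 is the carbonyl carbon of the ring, bonded to C2 and to O3, with its own carbonyl oxygen outside the ring. The ring of the drawn lactone has four members. On the right of the arrow stand two molecules, `C[C:2](C)=[C:4]=O` and `[O:3]=[CH:9]C(=O)C(F)(F)F`. The two methyl groups stay on C2 in the first of these, and the trifluoroacetyl group stays on C9 in the second.

Now compare the two sides, and you can read off what has to change. C2-C9 breaks and O3-C4 breaks, so two bonds break. C2-C4 rises to a double bond, and C9-O3 rises to a double bond. As drawn, from left to right, this step is a [2+2] cycloreversion of a beta-lactone to a ketene and a carbonyl compound.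

Next, try reasoning from the structures alone, the way a blind forecaster did. The forecaster reasoned that each of the two fragments should be less stable than the closed ester, so the transition state should come late. The two methyl groups on C2 should carry developing positive character as C2-C9 lengthens. The trifluoroacetyl group on C9 should accept developing negative character through conjugation. The forecaster concluded that C2-C9 should loosen first and that O3 should release C4 only afterward. The forecaster pictured one transition state on a path in two stages, an earlier stage of C2-C9 cleavage and a later stage of O3-C4 cleavage. The forecaster guessed a figure for the barrier, and it argued that the s-cis arrangement should push that figure up.

Those ideas need numbers, so let us turn to the calculation and walk along its path. Energies need a convention: unless something else is named, an energy here is an electronic energy at B3LYP-D3(BJ)/def2-SVP in the gas phase, and a barrier is counted from the minimum at the reactant end of the path. Bonds need one as well: by bond order is meant the Wiberg bond order in the IAO basis.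

Keep one eye on the two ring bonds from here on, since they are the lengths to watch. Here is where they stand near the opening of the stretch. At 2% of the stretch of the path in which the bonds change the electronic energy at B3LYP-D3(BJ)/def2-SVP in the gas phase is 15.0 kcal/mol above the minimum at the reactant end of the path, with C2-C9 at 1.59 Å (bond order 0.89), O3-C4 at 1.40 Å (0.97).

Now follow the path up to its saddle point. Where along the stretch does it lie? The transition state comes at 71% of the stretch of the path in which the bonds change. The blind forecast that the transition state would be late holds: judged by how far the bond changes have come, the transition state is late.

How high does that saddle point stand? The calculation gives a barrier of 56.2 kcal/mol in electronic energy above the minimum at the reactant end of the path at B3LYP-D3(BJ)/def2-SVP in the gas phase. Beside it stands a barrier of 62.1 kcal/mol in electronic energy above the minimum at the reactant end of the path at ωB97M-V/def2-TZVP//B3LYP-D3(BJ)/def2-SVP in the gas phase. On the height of the climb, the blind forecast of 39.0 kcal/mol for the barrier in electronic energy above the minimum at the reactant end of the path at B3LYP-D3(BJ)/def2-SVP in the gas phase came out 17.2 kcal/mol too low.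

Your next question should be about the two ring bonds: do they change together, or one after the other? Take each bond in turn and ask where it reaches the middle of its change. C2-C9 reaches half of its change at 62% of the stretch of the path in which the bonds change, and O3-C4 reaches half of its change at 60% of that stretch. The sequence of the two: the blind forecast that C2-C9 would change before O3-C4 along the path stays open: the calculation does not settle it.

And how many stages does the path have? The forecast that the path would run in two stages does not hold: the path runs in one stage.

Now look once more at the same two bonds, at the place where the stretch closes. At 100% of the stretch of the path in which the bonds change the electronic energy at B3LYP-D3(BJ)/def2-SVP in the gas phase is 43.7 kcal/mol above the minimum at the reactant end of the path, with C2-C9 at 2.51 Å (bond order 0.10), O3-C4 at 2.51 Å (0.03). The point at 100% of that stretch is not the path's end: its energy stands 12.7 kcal/mol above the minimum at the product end of the path. The step as a whole has a reaction energy in electronic energy between the minima at the two ends of the path at B3LYP-D3(BJ)/def2-SVP in the gas phase that comes to 31.0 kcal/mol.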